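Let us start with what the forecaster had on the board and what it lacked. It had the two drawn molecules, the list of bonds that change, the level and the medium. It had no energy, no length and no bond order from the calculation. The whole reaction reads `[O:7]=[CH2:1].C[C:3](=[C:9]=N)[CH3:6]>>[H]/N=[C:9](\[CH2:1][OH:7])[C:3](C)=[CH2:6]`. To fix our names, partner A is `C[C:3]([CH3:6])=[C:9]=N`, which bears H6, C3, C6 and C9, and partner B is `[CH2:1]=[O:7]`, which bears C1 and O7.

We can read the drawing ourselves. C9 is the central carbon of a cumulated unit, with nitrogen on one side and C3 on the other. C3 carries two methyl groups, and one of them is C6 with its hydrogen H6. The new bond C1-C9 forms. The bond C6-H6 breaks, and the new bond O7-H6 forms. C9-C3 drops to a single bond, C3-C6 rises to a double bond, and C1-O7 drops to a single bond. The reacting atoms C1, O7, H6, C6, C3 and C9 close a ring of six atoms at the saddle point.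

Now the reasoning toward the barrier. The forecaster reasoned that the small carbonyl partner would let C1 approach C9 freely. It reasoned that the polarised carbon-oxygen bond would take up the hydrogen readily. The forecaster argued that turning the linear central carbon into a trigonal imine carbon, conjugated with the new alkene, should bring the barrier down. The forecaster mistook the C6 methyl group, which is allylic, for an unactivated one and thought that pulling a hydrogen off it would still be costly, so the barrier was expected to stay away from the low end.

Toward the geometry, the forecaster pictured a carbon-carbon contact that would still be long. It thought that the hydrogen would sit roughly midway between C6 and O7. The forecaster judged that making and breaking should each be about midway, so it expected a central transition state.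

We turn to the calculation, and geometry comes before energy. The optimised saddle point has a C1-C9 distance of 1.95 Å at the transition state, against a C1-C9 distance of 1.53 Å at the product end of the path. On that carbon-carbon contact, the blind forecast of 2.20 Å for C1-C9 at the transition state was 0.25 Å too long. The travelling hydrogen is next: we find an O7-H6 distance of 1.38 Å, with a C6-H6 distance of 1.25 Å on its other side. The forecast of 1.30 Å for O7-H6 was 0.08 Å too short, which counts as a hit.

How far have the bonds come? A word on bookkeeping: the charges are IAO charges and the bond orders are of Wiberg's kind, in the IAO basis, at B3LYP-D3(BJ)/def2-SVP. At the carbon-carbon bond, C1-C9 has covered 50% of the way to its product bond order at the transition state. For the hydrogen's new bond, O7-H6 has covered 36% of the way to its product bond order, and for its old one, C6-H6 has covered 40% of the way to its product bond order. Across these, on average the three forming and breaking bonds stand at 42% of their change in bond order. The computed structure also carries a synchronicity of 0.90 at the transition state, and along the path the bonds change in one stage. As to where the saddle point lies along the way, the blind forecast that the transition state would be central holds: this is a central transition state.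

What does it cost each molecule to reach this shape? Our convention for energies: unless something else is named, an energy here is an electronic energy at ωB97M-V/def2-TZVP on geometries from B3LYP-D3(BJ)/def2-SVP in the gas phase, and a barrier is counted from the separated molecules. The deformation is split unevenly: the electronic distortion energy of partner B at B3LYP-D3(BJ)/def2-SVP in the gas phase, 13.9 kcal/mol, is smaller than that of partner A, 32.0 kcal/mol. Set against this cost is an electronic interaction energy of -24.7 kcal/mol between the two distorted partners at the transition state at B3LYP-D3(BJ)/def2-SVP in the gas phase. With the geometry method alone we get a 21.3 kcal/mol barrier in electronic energy above the separated molecules at B3LYP-D3(BJ)/def2-SVP in the gas phase. The single point on top of that geometry yields a 27.5 kcal/mol barrier in electronic energy above the separated molecules at ωB97M-V/def2-TZVP//B3LYP-D3(BJ)/def2-SVP in the gas phase. For this height, the blind forecast of 28.0 kcal/mol for the barrier in electronic energy above the separated molecules at ωB97M-V/def2-TZVP//B3LYP-D3(BJ)/def2-SVP in the gas phase was 0.5 kcal/mol too high, which counts as a hit.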